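As drawn, the diene `[CH2:9]=[CH:2]/[CH:8]=[CH:5]/OC` carries a methoxy group on C5, while its other terminus, C9, is an unsubstituted methylene end. The partner `CO/[CH:6]=[CH:1]/[N+](=O)[O-]` bears a methoxy group on C6 and a nitro group on C1. The product `CO[C@H:6]1[C@H:5](OC)[CH:8]=[CH:2][CH2:9][C@@H:1]1[N+](=O)[O-]` is a six-membered ring. C9-C1 forms and C5-C6 forms. C2-C8 rises to a double bond. C9-C2, C8-C5 and C1-C6 each drop to a single bond. The two methoxy groups end on neighbouring ring carbons, with the nitro group next to one of them. At the transition state the reacting atoms form a ring of six atoms, and its shape is endo.

The forecaster reasoned that the nitro group would withdraw strongly and that the methoxy group on the diene would push electron density into it. It reasoned that both substituents should bring the barrier below that of an unsubstituted diene and alkene pair. For the reaction energy, the forecaster argued that two pi bonds would be exchanged for two sigma bonds, and it expected the loss of conjugation in both partners to offset part of that release.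

A convention is needed at this point: barriers are counted from the separated molecules; unless something else is named they are given in electronic energy, in the gas phase, at ωB97M-V/def2-TZVP//B3LYP-D3(BJ)/def2-SVP. For this saddle point the calculation yields a 22.4 kcal/mol barrier in electronic energy above the separated molecules at ωB97M-V/def2-TZVP//B3LYP-D3(BJ)/def2-SVP in the gas phase. On the height of the saddle point, the blind forecast of 15.0 kcal/mol for the barrier in electronic energy above the separated molecules at ωB97M-V/def2-TZVP//B3LYP-D3(BJ)/def2-SVP in the gas phase lies 7.4 kcal/mol under the calculated value. The product side comes out with a reaction energy of -40.2 kcal/mol in electronic energy between the separate, relaxed molecules of the two sides at ωB97M-V/def2-TZVP//B3LYP-D3(BJ)/def2-SVP in the gas phase. The blind forecast of -40.0 kcal/mol for the reaction energy in electronic energy between the separate, relaxed molecules of the two sides at ωB97M-V/def2-TZVP//B3LYP-D3(BJ)/def2-SVP in the gas phase lies 0.2 kcal/mol over the calculated value and counts as a hit.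

The same saddle point can be quoted with other numbers, all on unchanged geometries: with the saddle point and the minima on both sides kept as optimised at B3LYP-D3(BJ)/def2-SVP, the barrier in electronic energy above the separated molecules in the gas phase comes to 15.5 kcal/mol at B3LYP-D3(BJ)/def2-SVP, 20.8 kcal/mol at B3LYP-D3(BJ)/def2-TZVP, 19.5 kcal/mol at ωB97X-D/def2-SVP, 24.6 kcal/mol at ωB97X-D/def2-TZVP and 22.4 kcal/mol at ωB97M-V/def2-TZVP. Each alternative can be set against the geometry's own level. With the functional kept, in electronic energy in the gas phase, the change from B3LYP-D3(BJ)/def2-SVP to B3LYP-D3(BJ)/def2-TZVP//B3LYP-D3(BJ)/def2-SVP raises the barrier, counted from the separated molecules, by 5.3 kcal/mol. With the basis set kept, in electronic energy in the gas phase, the change from B3LYP-D3(BJ)/def2-SVP to ωB97X-D/def2-SVP//B3LYP-D3(BJ)/def2-SVP raises the barrier, counted from the separated molecules, by 4.0 kcal/mol. With both replaced, in electronic energy in the gas phase, the change from B3LYP-D3(BJ)/def2-SVP to ωB97X-D/def2-TZVP//B3LYP-D3(BJ)/def2-SVP raises the barrier, counted from the separated molecules, by 9.2 kcal/mol.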